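`C[C@@H:3]1[CH:4]=[C:9](c2ccccc2Cl)[CH2:2][N:7]=[N:1]1`

Start with what sits on the ring. C3 carries a methyl group and one hydrogen and is bonded to N1. C2 is a plain methylene end with two hydrogens, bonded to N7. C9, next to C2, bears a phenyl ring with a chlorine on the carbon beside the point of attachment, and C4, between C9 and C3, has one hydrogen. N1 and N7 are joined by a double bond and close a six-membered ring. The step as drawn is `C[C@@H:3]1[CH:4]=[C:9](c2ccccc2Cl)[CH2:2][N:7]=[N:1]1>>C/[CH:3]=[CH:4]\[C:9](c1ccccc1Cl)=[CH2:2].[N:7]#[N:1]`. The step drawn here, read from left to right, is a retro-Diels-Alder loss of dinitrogen from a 3,6-dihydropyridazine to a diene.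

Count the changes on the drawing. C3-N1 and C2-N7 break, and the two nitrogens leave as dinitrogen, with N7-N1 now a triple bond. C3-C4 rises to a double bond, C9-C2 rises to a double bond, and C4-C9 drops to a single bond. What does it cost to get over the saddle point, and what does the whole step give back? How much do those two numbers change when the level changes? The saddle point and the minima on both sides were optimised at B3LYP-D3(BJ)/def2-SVP, and every other level named here is a single point on those geometries. What follows is electronic energy at B3LYP-D3(BJ)/def2-SVP in the gas phase wherever nothing else is named, with each barrier counted from the reactant at its lowest located minimum.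

Anyone reading a quoted barrier needs to know which level stands behind it. The shifts come ahead of the barriers. The basis set is the one thing to change at the start. Going from B3LYP-D3(BJ)/def2-SVP to B3LYP-D3(BJ)/def2-TZVP//B3LYP-D3(BJ)/def2-SVP, in electronic energy in the gas phase, lowers the barrier, counted from the reactant at its lowest located minimum, by 1.8 kcal/mol. Next the basis set stays where it is and the method is swapped. Going from B3LYP-D3(BJ)/def2-SVP to PBE0-D3(BJ)/def2-SVP//B3LYP-D3(BJ)/def2-SVP, in electronic energy in the gas phase, raises the barrier, counted from the reactant at its lowest located minimum, by 4.2 kcal/mol. With a second swap on that same basis set, going from B3LYP-D3(BJ)/def2-SVP to ωB97X-D/def2-SVP//B3LYP-D3(BJ)/def2-SVP, in electronic energy in the gas phase, raises the barrier, counted from the reactant at its lowest located minimum, by 6.0 kcal/mol. Two levels remain, and each changes method and basis set at once. Going from B3LYP-D3(BJ)/def2-SVP to ωB97M-V/def2-TZVP//B3LYP-D3(BJ)/def2-SVP, in electronic energy in the gas phase, raises the barrier, counted from the reactant at its lowest located minimum, by 3.8 kcal/mol. For the last of them, going from B3LYP-D3(BJ)/def2-SVP to M06-2X/6-311+G(d,p)//B3LYP-D3(BJ)/def2-SVP, in electronic energy in the gas phase, raises the barrier, counted from the reactant at its lowest located minimum, by 2.5 kcal/mol.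

Now the barriers, in the same order. The starting point for all those shifts is a barrier of 15.2 kcal/mol in electronic energy above the reactant at its lowest located minimum at B3LYP-D3(BJ)/def2-SVP in the gas phase. With the basis set changed, the calculation has a barrier of 13.4 kcal/mol in electronic energy above the reactant at its lowest located minimum at B3LYP-D3(BJ)/def2-TZVP//B3LYP-D3(BJ)/def2-SVP in the gas phase. The first swap of method gives a barrier of 19.3 kcal/mol in electronic energy above the reactant at its lowest located minimum at PBE0-D3(BJ)/def2-SVP//B3LYP-D3(BJ)/def2-SVP in the gas phase. The second swap gives a barrier of 21.2 kcal/mol in electronic energy above the reactant at its lowest located minimum at ωB97X-D/def2-SVP//B3LYP-D3(BJ)/def2-SVP in the gas phase. Of the two levels that change both, one shows a barrier of 19.0 kcal/mol in electronic energy above the reactant at its lowest located minimum at ωB97M-V/def2-TZVP//B3LYP-D3(BJ)/def2-SVP in the gas phase. The other shows a barrier of 17.7 kcal/mol in electronic energy above the reactant at its lowest located minimum at M06-2X/6-311+G(d,p)//B3LYP-D3(BJ)/def2-SVP in the gas phase.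

That leaves the two sides of the step, with the ring on one side and the diene plus dinitrogen on the other. What energy lies between them? In the same order, the calculation opens with a reaction energy of -28.3 kcal/mol in electronic energy between the separate, relaxed molecules of the two sides at B3LYP-D3(BJ)/def2-SVP in the gas phase. The changed basis set brings a reaction energy of -34.2 kcal/mol in electronic energy between the separate, relaxed molecules of the two sides at B3LYP-D3(BJ)/def2-TZVP//B3LYP-D3(BJ)/def2-SVP in the gas phase. The first swap of method comes with a reaction energy of -20.4 kcal/mol in electronic energy between the separate, relaxed molecules of the two sides at PBE0-D3(BJ)/def2-SVP//B3LYP-D3(BJ)/def2-SVP in the gas phase. The second swap comes with a reaction energy of -26.0 kcal/mol in electronic energy between the separate, relaxed molecules of the two sides at ωB97X-D/def2-SVP//B3LYP-D3(BJ)/def2-SVP in the gas phase. One of the two double changes has a reaction energy of -32.7 kcal/mol in electronic energy between the separate, relaxed molecules of the two sides at ωB97M-V/def2-TZVP//B3LYP-D3(BJ)/def2-SVP in the gas phase. The other has a reaction energy of -32.6 kcal/mol in electronic energy between the separate, relaxed molecules of the two sides at M06-2X/6-311+G(d,p)//B3LYP-D3(BJ)/def2-SVP in the gas phase.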